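Two bonds have to break in `O=[c:1]1[o:8][c:2](-c2ccc(-c3ccc(F)cc3)o2)[n:9][s:7]1>>O=[C:1]=[O:8].Fc1ccc(-c2ccc([C:2]#[N+:9][S-:7])o2)cc1`: C2-O8 and S7-C1. Every bond on the product side already stands in the reactant, and no atom gains a new bonding partner. As drawn, from left to right, this step is a loss of carbon dioxide from a 1,3,4-oxathiazol-2-one to a nitrile sulfide.

The reactant is a five-membered ring of C1, O8, C2, N9 and S7, with a carbonyl oxygen on C1 and, on C2, a furan ring that in turn carries a para-fluorophenyl group. Carbon dioxide takes away C1, O8 and the carbonyl oxygen, and C1-O8 rises to a double bond. The atoms C2, N9 and S7 stay on the furan ring as a chain: C2-N9, drawn double in the ring, is drawn triple in the product, with a formal positive charge on N9 and a formal negative charge on S7.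

The drawing leaves the energies open. How high is the saddle point between the ring and the two products? What separates the two sides once the molecules have relaxed apart? And how far do these two numbers differ from one level of theory to another?

The saddle point and the minima on both sides were optimised at B3LYP-D3(BJ)/def2-SVP, the level of the geometry; each further level named here is a single point on those same geometries. What follows is electronic energy at B3LYP-D3(BJ)/def2-SVP in the gas phase wherever nothing else is named, with each barrier counted from the reactant at its lowest located minimum. For the step as drawn, the calculation finds a barrier of 35.0 kcal/mol in electronic energy above the reactant at its lowest located minimum at B3LYP-D3(BJ)/def2-SVP in the gas phase. The two sides of the reaction are separated by a 13.3 kcal/mol reaction energy in electronic energy between the separate, relaxed molecules of the two sides at B3LYP-D3(BJ)/def2-SVP in the gas phase.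

Three further levels can now be set beside these two values. The first of them is B3LYP/6-31G(d). This single point gives a barrier of 35.5 kcal/mol in electronic energy above the reactant at its lowest located minimum at B3LYP/6-31G(d)//B3LYP-D3(BJ)/def2-SVP in the gas phase. For the two sides it gives a 9.7 kcal/mol reaction energy in electronic energy between the separate, relaxed molecules of the two sides at B3LYP/6-31G(d)//B3LYP-D3(BJ)/def2-SVP in the gas phase. Set against B3LYP-D3(BJ)/def2-SVP, B3LYP/6-31G(d)//B3LYP-D3(BJ)/def2-SVP moves the barrier, counted from the reactant at its lowest located minimum, by 0.5 kcal/mol, which counts as about the same, both in electronic energy in the gas phase.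

The next level, PBE0-D3(BJ)/def2-SVP, has the basis set of the geometry's level and a different functional. The computed step now has a barrier of 41.2 kcal/mol in electronic energy above the reactant at its lowest located minimum at PBE0-D3(BJ)/def2-SVP//B3LYP-D3(BJ)/def2-SVP in the gas phase. Its two sides show a 20.4 kcal/mol reaction energy in electronic energy between the separate, relaxed molecules of the two sides at PBE0-D3(BJ)/def2-SVP//B3LYP-D3(BJ)/def2-SVP in the gas phase. Set against B3LYP-D3(BJ)/def2-SVP, PBE0-D3(BJ)/def2-SVP//B3LYP-D3(BJ)/def2-SVP raises the barrier, counted from the reactant at its lowest located minimum, by 6.2 kcal/mol, both in electronic energy in the gas phase.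

The last level differs from the geometry's level in both functional and basis set. On the same structures the calculation arrives at a barrier of 42.2 kcal/mol in electronic energy above the reactant at its lowest located minimum at M06-2X/def2-TZVP//B3LYP-D3(BJ)/def2-SVP in the gas phase. For the two sides it yields a 17.2 kcal/mol reaction energy in electronic energy between the separate, relaxed molecules of the two sides at M06-2X/def2-TZVP//B3LYP-D3(BJ)/def2-SVP in the gas phase. Set against B3LYP-D3(BJ)/def2-SVP, M06-2X/def2-TZVP//B3LYP-D3(BJ)/def2-SVP raises the barrier, counted from the reactant at its lowest located minimum, by 7.2 kcal/mol, both in electronic energy in the gas phase.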